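Study notes, groups first. On the ketene `O=[C:9]=[CH:5]F`, C5 carries one fluorine and one hydrogen, and its neighbour C9 carries the carbonyl oxygen. On the other partner, `CCO[CH:2]=[CH2:3]`, C2 carries the ethoxy group and one hydrogen, and C3 is the unsubstituted methylene end. The whole step as drawn: `O=[C:9]=[CH:5]F.CCO[CH:2]=[CH2:3]>>CCO[C@@H:2]1[C:9](=O)[C@@H:5](F)[CH2:3]1`. As drawn, from left to right, this step is a [2+2] cycloaddition of a ketene with an alkene to a cyclobutanone.

Each partner brings one carbon-carbon double bond: C5-C9 on the ketene, C2-C3 on the alkene. Two bonds form between the partners. C9-C2 is the new bond that joins the carbonyl carbon to the carbon bearing the ethoxy group. C5-C3 is the new bond that joins the carbon bearing fluorine to the methylene end. C5-C9 drops to a single bond, and C2-C3 drops to a single bond. The carbon-oxygen double bond on C9 stands on both sides of the arrow, and the ethoxy group stays whole. No atom is gained or lost, and every species is drawn with no formal charge.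

What is new in the product `CCO[C@@H:2]1[C:9](=O)[C@@H:5](F)[CH2:3]1` is a ring of four carbon atoms. In that ring C9 is flanked by C2, with its ethoxy group and hydrogen, and by C5, with its fluorine and hydrogen. C3 is a ring methylene bonded to C2 and C5, across the ring from C9. C2 and C5 are both drawn as stereocentres.

Barriers from the separated molecules, in electronic energy, in the gas phase, on geometries optimised at B3LYP-D3(BJ)/def2-SVP. The barrier of this step: 10.8 kcal/mol at B3LYP-D3(BJ)/def2-SVP; 15.4 kcal/mol at ωB97M-V/def2-TZVP; the move, +4.6 kcal/mol. The 87 steps of its class computed alike show +5.5 kcal/mol in the median for that change, eight of ten between +4.8 kcal/mol and +6.7 kcal/mol: this step lies under the lower end of that span. In eight of ten or more of these steps the class's median, added to the barrier at B3LYP-D3(BJ)/def2-SVP, gave the barrier at ωB97M-V/def2-TZVP to within 1.2 kcal/mol: on a next step of the class computed alike allow for that much. This step's own sum, 16.3 kcal/mol, misses its barrier at ωB97M-V/def2-TZVP by 0.9 kcal/mol: within the allowance; that allowance is the span's longer side: a step can lie beyond the nearer end of the span and within the allowance; with nothing added the two barriers lie 4.6 kcal/mol apart; this step is itself among the 87 steps counted.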